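Bonds to make and break, read off the labels: `O=C[C:9](CCC/[CH:6]=[CH:1]/[CH:2]=[CH2:4])=[CH2:5]>>O=C[C@:9]12CCC[C@@H:6]1[CH:1]=[CH:2][CH2:4][CH2:5]2`. As drawn, from left to right, this step is an intramolecular Diels-Alder reaction. C4-C5 and C6-C9 are the two bonds that form, and nothing breaks outright: every other change is one of bond order. C2-C1 rises to a double bond. C4-C2, C1-C6 and C5-C9 each drop to a single bond.

The reactant is one open chain holding both reacting parts. At one end sits the diene, four carbons in a row: C4, C2, C1, C6. C4 is a terminal methylene carrying two hydrogens, and C2, C1 and C6 carry one hydrogen each. At the other end sits the alkene of C5 and C9. C5 is a methylene end with two hydrogens. C9 has no hydrogen: it bears a formyl group and the tether. That tether is three methylene carbons in a row, linking C9 to C6, and none of its bonds is among those that change. The formyl group stands as drawn on both sides of the reaction, its carbon-oxygen double bond untouched.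

In the product, the new bonds C4-C5 and C6-C9 close a six-membered ring of C9, C6, C1, C2, C4 and C5, with its double bond between C1 and C2. C6-C9 is also shared with a new five-membered ring, made of C6, C9 and the three tether carbons. C9 is a quaternary carbon bearing the formyl group, C6 is a ring-fusion carbon with its hydrogen, and C4 and C5 are ring methylenes.

Electronic energies in the gas phase, barriers from the reactant at its lowest located minimum; both levels on geometries from B3LYP-D3(BJ)/def2-SVP. The barrier of this step: 25.0 kcal/mol at M06-2X/def2-TZVP; 25.6 kcal/mol at ωB97M-V/def2-TZVP; the move, +0.6 kcal/mol. Eight of ten of the 329 steps of its class computed alike show a move between -0.2 kcal/mol and +0.7 kcal/mol, with a median of +0.2 kcal/mol: this step lies inside that span. A small median move, +0.2 kcal/mol: on a next step of this class computed alike allow for 0.5 kcal/mol around the barrier at M06-2X/def2-TZVP with the median added: so near the sum came to the barrier at ωB97M-V/def2-TZVP in eight of ten or more of these steps. For this step the sum is 25.2 kcal/mol and the barrier at ωB97M-V/def2-TZVP 25.6 kcal/mol: 0.4 kcal/mol apart, within the allowance.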